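`Fc1c(F)c(F)c([C:9]([C:1]2=[C:3]([CH3:4])CCC2)=[O:5])c(F)c1F`

A: The structure is a ketone. Its carbonyl carbon C9 carries a pentafluorophenyl group and is bonded to C1, a carbon of a five-membered ring. C1 is double-bonded to C3, and C3 bears the methyl carbon C4.

B: What is drawn?

A: `Fc1c(F)c(F)c([C:9]([C:1]2=[C:3]([CH3:4])CCC2)=[O:5])c(F)c1F>>Fc1c(F)c(F)c(/[C:9](=[C:1]2\CCC[C:3]2=[CH2:4])[OH:5])c(F)c1F`

B: Then which bonds change?

A: The H4-C4 bond breaks and the H4-O5 bond forms. C4-C3 rises to a double bond, C3-C1 drops to a single bond, C1-C9 rises to a double bond, and C9-O5 drops to a single bond.

B: And the class?

A: The step drawn here, read from left to right, is a [1,5] sigmatropic shift of hydrogen from a methyl group, cis to the carbonyl group, to the oxygen of an enone or enal, giving a dienol.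

B: How hard should that be from the structures alone?

A: The forecaster mistook the H4-C4 bond, which is allylic, for an unactivated one, and reasoned that breaking it would be costly. It thought the pentafluorophenyl group would help only slightly. It judged that the ring would keep the methyl group close to the carbonyl, but it concluded that the intrinsic electronic cost would remain.

B: And the product?

A: The forecaster argued that a carbonyl would be strongly favoured over an enol. It expected some stabilisation from conjugation and from the aryl ring. The double bond outside the ring should be somewhat disfavoured. The forecaster concluded that the product would lie above the ketone.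

B: Now the calculation. How is the energy counted?

A: What follows is electronic energy at ωB97M-V/def2-TZVP on geometries from B3LYP-D3(BJ)/def2-SVP in the gas phase, with each barrier counted from the reactant at its lowest located minimum, wherever nothing else is named. The saddle point stands at a 31.1 kcal/mol barrier above the reactant at its lowest located minimum, in electronic energy at ωB97M-V/def2-TZVP//B3LYP-D3(BJ)/def2-SVP in the gas phase.

The blind forecast of 40.0 kcal/mol for the barrier in electronic energy above the reactant at its lowest located minimum at ωB97M-V/def2-TZVP//B3LYP-D3(BJ)/def2-SVP in the gas phase came out 8.9 kcal/mol too high.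

B: And from the other starting point, the minimum at the reactant end of the path?

A: From there the climb is a 31.3 kcal/mol barrier above the minimum at the reactant end of the path, in electronic energy at ωB97M-V/def2-TZVP//B3LYP-D3(BJ)/def2-SVP in the gas phase.

B: Same geometries, other levels?

A: With the saddle point and the minima on both sides kept as optimised at B3LYP-D3(BJ)/def2-SVP, the barrier in electronic energy above the reactant at its lowest located minimum in the gas phase comes to 28.1 kcal/mol at B3LYP-D3(BJ)/def2-SVP, 31.7 kcal/mol at B3LYP-D3(BJ)/6-31G(d), 30.6 kcal/mol at M06-2X/6-311+G(d,p), 32.7 kcal/mol at M06-2X/6-31G(d) and 31.1 kcal/mol at ωB97M-V/def2-TZVP.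

B: Take the shifts one at a time.

A: To begin, in electronic energy in the gas phase, the change from B3LYP-D3(BJ)/def2-SVP to B3LYP-D3(BJ)/6-31G(d)//B3LYP-D3(BJ)/def2-SVP raises the barrier, counted from the reactant at its lowest located minimum, by 3.6 kcal/mol. Next, in electronic energy in the gas phase, the change from B3LYP-D3(BJ)/def2-SVP to M06-2X/6-311+G(d,p)//B3LYP-D3(BJ)/def2-SVP raises the barrier, counted from the reactant at its lowest located minimum, by 2.5 kcal/mol. And then, in electronic energy in the gas phase, the change from B3LYP-D3(BJ)/def2-SVP to M06-2X/6-31G(d)//B3LYP-D3(BJ)/def2-SVP raises the barrier, counted from the reactant at its lowest located minimum, by 4.6 kcal/mol.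

B: Where does the step lead?

A: The path ends with an 11.6 kcal/mol reaction energy between the minima at the two ends of the path, in electronic energy at ωB97M-V/def2-TZVP//B3LYP-D3(BJ)/def2-SVP in the gas phase. The step also shows an 11.4 kcal/mol reaction energy between the reactant and the product, each at its lowest located minimum, in electronic energy at ωB97M-V/def2-TZVP//B3LYP-D3(BJ)/def2-SVP in the gas phase. The geometry's own level has an 11.5 kcal/mol reaction energy between the minima at the two ends of the path, in electronic energy at B3LYP-D3(BJ)/def2-SVP in the gas phase. The blind forecast of 10.0 kcal/mol for the reaction energy in electronic energy between the reactant and the product, each at its lowest located minimum at ωB97M-V/def2-TZVP//B3LYP-D3(BJ)/def2-SVP in the gas phase came out 1.4 kcal/mol too low, which counts as a hit.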